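`C[Si](C)(C)[C@H:5]1[CH:1]=[CH:3][O:4]1>>C[Si](C)(C)/[CH:5]=[CH:1]/[CH:3]=[O:4]`

`Clc1ccccc1[C@@H:5]1[CH:1]=[CH:3][O:4]1>>Clc1ccccc1/[CH:5]=[CH:1]/[CH:3]=[O:4]`

The two reactions shown share their class: either one, taken from left to right as drawn, is a four-electron ring opening of a 2H-oxete.

The one change between the two reactions is the group on C5: the trimethylsilyl member carries a silicon with three methyl groups there, the 2-chlorophenyl member a benzene ring with one chlorine. In the trimethylsilyl member silicon is bonded straight to C5; in the 2-chlorophenyl member a ring carbon is, and the chlorine stands on the ring carbon next to it. The left-hand side of each reaction is a four-membered ring of three carbons and one oxygen. Read round that ring, C5 is bonded to C1, C1 is double-bonded to C3, C3 is bonded to O4, and O4 is bonded back to C5. The right-hand side is an open-chain aldehyde, with the ring gone. O4-C5 breaks. O4-C3 rises to a double bond, the aldehyde's carbonyl. C1-C5 rises to a double bond, and C3-C1 drops to a single bond. The group sits on C5 on both sides, so on an atom whose bonds change: a ring atom on the left-hand side, the end of the chain on the right-hand side.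

Either member's reaction energy is a difference between the reactant and the product, each at its lowest located minimum: right-hand side less left-hand side; structures are not part of the comparison: reactants and products are those optimised at B3LYP-D3(BJ)/def2-SVP for both levels; lower means more negative or less positive, and a lower member is named only where the two differ by more than 1.0 kcal/mol; the reaction energies compared are electronic ones, for the gas phase.

Taken at B3LYP/def2-SVP, the reaction energy is -31.1 kcal/mol in the trimethylsilyl member's case and -32.9 kcal/mol in the 2-chlorophenyl member's; the 2-chlorophenyl member's reaction energy is the lower of the two, by 1.8 kcal/mol.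

At B3LYP-D3(BJ)/def2-SVP, -30.5 kcal/mol is computed as the reaction energy of the trimethylsilyl member, -32.4 kcal/mol as that of the 2-chlorophenyl member, so that the 2-chlorophenyl member lies 1.9 kcal/mol lower.

Run the 2-chlorophenyl member's reaction forwards and the trimethylsilyl member's backwards, on paper: the energy of that exchange is the 2-chlorophenyl member's reaction energy less the trimethylsilyl member's.

The step from B3LYP/def2-SVP to B3LYP-D3(BJ)/def2-SVP changes the reaction energy of the trimethylsilyl member by +0.6 kcal/mol and that of the 2-chlorophenyl member by +0.5 kcal/mol; the difference was -1.8 kcal/mol and becomes -1.9 kcal/mol: a change of 0.1 kcal/mol.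

From 264 reactions of this class 368 pairs were formed and counted: the median sizes are 0.6 kcal/mol for the shift of a reaction energy and 0.3 kcal/mol for the change of a difference; in eight pairs out of ten the change stays at 0.6 kcal/mol or less; ranking is possible at B3LYP/def2-SVP for 310 pairs: at B3LYP-D3(BJ)/def2-SVP the ranking comes out the same in 297, opposite in none, too close to call in 13; that count includes this pair.

If a further pair from the class is to be judged, the difference at B3LYP/def2-SVP is kept as the estimate at B3LYP-D3(BJ)/def2-SVP, with 0.6 kcal/mol either way covering eight cases out of ten; the ranking is kept in 297 of 310 ranked pairs; for a single reaction energy the median shift is 0.6 kcal/mol, two times the difference's 0.3 kcal/mol or more; the accuracy of either level is not what these counts test.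

The rule, applied to this pair, misses by 0.1 kcal/mol, within the 0.6 kcal/mol allowed; the 2-chlorophenyl member stays the lower member, at B3LYP/def2-SVP and at B3LYP-D3(BJ)/def2-SVP.

How often such an estimate holds was counted on some computed cases of the class; for further cases it may hold less often.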